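I keep seeing different barriers quoted for one saddle point, so which number is the barrier of this reaction, and what is each one counted from?

Two bonds have to be made in `C/[CH:1]=[CH:8]/[CH:3]=[CH:7]/C.COC(=O)C[CH:2]=[O:6]>>COC(=O)C[C@@H:2]1[C@H:1](C)[CH:8]=[CH:3][C@H:7](C)[O:6]1`: C1-C2 and C7-O6. C1-C8 drops to a single bond, C3-C7 drops to a single bond, C2-O6 drops to a single bond, and C8-C3 rises to a double bond. C1 and C7 are the two ends of the diene chain, each carrying a methyl group, and C2 is the aldehyde carbon, carrying the methylene that leads to the ester group. In the product C1 is joined to C2 and C7 to O6, so a ring of six atoms closes, with one oxygen in it and a double bond between C8 and C3. The step drawn here, read from left to right, is a hetero-Diels-Alder reaction of a diene with a heterodienophile. The saddle point on this path is the endo one, and its reacting atoms form a ring of six atoms.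

Now to your question. A barrier is a difference of two energies. From which point does the count start, and by which method are the energies worked out?

Let us fix one convention: here the level is ωB97M-V/def2-TZVP//B3LYP-D3(BJ)/def2-SVP in the gas phase, energies are told in electronic energy and a barrier is measured from the separated molecules, save where something else is named. With that settled, the saddle point carries a 21.9 kcal/mol barrier at ωB97M-V/def2-TZVP//B3LYP-D3(BJ)/def2-SVP in the gas phase, in electronic energy, above the separated molecules.

Two partners offer a second place to start. The two molecules can also form a complex, and that minimum is a zero of its own. Counted from there, the same saddle point comes with a 26.4 kcal/mol barrier at ωB97M-V/def2-TZVP//B3LYP-D3(BJ)/def2-SVP in the gas phase, in electronic energy, above the complex of the two partners. How far apart do the two zeros lie at the level used for the geometries? Counted from the complex of the two partners the barrier in electronic energy at B3LYP-D3(BJ)/def2-SVP in the gas phase is 6.7 kcal/mol higher than counted from the separated molecules. One caution: in a basis of this size each partner borrows the other's basis functions once the two are close, which lowers the complex and the transition state by a few kcal/mol against the separated molecules (basis-set superposition).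

Now keep the structures and change only the method that prices them. The barrier in electronic energy above the separated molecules in the gas phase, always with the saddle point and the minima on both sides as optimised at B3LYP-D3(BJ)/def2-SVP, comes to 17.5 kcal/mol at B3LYP-D3(BJ)/def2-SVP, 26.2 kcal/mol at B3LYP/6-31G(d), 18.0 kcal/mol at PBE0-D3(BJ)/def2-TZVP, 20.6 kcal/mol at ωB97X-D/def2-SVP and 21.9 kcal/mol at ωB97M-V/def2-TZVP. Each value can then be held against the level that produced the geometries. In the first comparison, set against B3LYP-D3(BJ)/def2-SVP, B3LYP/6-31G(d)//B3LYP-D3(BJ)/def2-SVP raises the barrier, counted from the separated molecules, by 8.7 kcal/mol; both barriers are in electronic energy in the gas phase. In a second comparison, set against B3LYP-D3(BJ)/def2-SVP, PBE0-D3(BJ)/def2-TZVP//B3LYP-D3(BJ)/def2-SVP moves the barrier, counted from the separated molecules, by 0.5 kcal/mol: the two values count as about the same; both barriers are in electronic energy in the gas phase. In a third, set against B3LYP-D3(BJ)/def2-SVP, ωB97X-D/def2-SVP//B3LYP-D3(BJ)/def2-SVP raises the barrier, counted from the separated molecules, by 3.1 kcal/mol; both barriers are in electronic energy in the gas phase.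

Where does the step lead once the ring has closed? The calculation gives a -17.8 kcal/mol reaction energy at B3LYP-D3(BJ)/def2-SVP in the gas phase, in electronic energy, between the minima at the two ends of the path. The path ends with a -20.8 kcal/mol reaction energy at ωB97M-V/def2-TZVP//B3LYP-D3(BJ)/def2-SVP in the gas phase, in electronic energy, between the minima at the two ends of the path.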